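In the step `N#C[C-:1]([N+:9](C1CC1)=[CH2:7])[C:2](C1OCCO1)=[O:5]>>N#C[C:1]1=[C:2](C2OCCO2)[O:5][CH2:7][N:9]1C1CC1`, C1 carries the cyano group and a formal negative charge, and it is bonded to N9 and to C2. N9 carries a formal positive charge and a cyclopropyl group, and its double bond runs to C7, a methylene end. C2 is the carbonyl carbon: it holds O5 by a double bond and bears a five-membered ring with two oxygen atoms in it. The cyano group, the cyclopropyl group and that ring stand unchanged on both sides of the arrow.

As drawn, from left to right, this step is a ring closure of an acyl azomethine ylide to a 4-oxazoline.

The product holds a five-membered ring of C1, C2, O5, C7 and N9, closed by the new bond C7-O5. In the same step, C1-C2 rises to a double bond, while N9-C7 and C2-O5 each drop to a single bond. Both formal charges are gone in the product.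

The saddle point of this closure and the minima on both sides were optimised at B3LYP-D3(BJ)/def2-SVP; M06-2X/def2-TZVP and ωB97X-D/6-311+G(d,p) enter as single points on those structures. How high is the barrier to the closure, and how far does that number differ from level to level? The comparison concerns this one saddle point and these three levels; which level is right lies outside what it can show. Here the level is B3LYP-D3(BJ)/def2-SVP in the gas phase, energies are told in electronic energy and a barrier is measured from the reactant at its lowest located minimum, save where something else is named.

Beginning with the shifts, in electronic energy in the gas phase, the change from B3LYP-D3(BJ)/def2-SVP to M06-2X/def2-TZVP//B3LYP-D3(BJ)/def2-SVP moves the barrier, counted from the reactant at its lowest located minimum, by 0.9 kcal/mol: the two values count as about the same. For the remaining level, in electronic energy in the gas phase, the change from B3LYP-D3(BJ)/def2-SVP to ωB97X-D/6-311+G(d,p)//B3LYP-D3(BJ)/def2-SVP moves the barrier, counted from the reactant at its lowest located minimum, by 0.9 kcal/mol: the two values count as about the same. As for the barriers themselves, keeping the structures of the saddle point and of the minima on both sides as B3LYP-D3(BJ)/def2-SVP gave them, the barrier in electronic energy above the reactant at its lowest located minimum in the gas phase is 9.1 kcal/mol at B3LYP-D3(BJ)/def2-SVP, 10.0 kcal/mol at M06-2X/def2-TZVP and 8.2 kcal/mol at ωB97X-D/6-311+G(d,p).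

What remains open is the energy between the two ends of the path. For the passage from the open reactant to the ring, the calculation assigns a reaction energy that comes to -4.6 kcal/mol in electronic energy between the reactant and the product, each at its lowest located minimum at B3LYP-D3(BJ)/def2-SVP in the gas phase. Next comes a reaction energy that comes to -9.7 kcal/mol in electronic energy between the reactant and the product, each at its lowest located minimum at M06-2X/def2-TZVP//B3LYP-D3(BJ)/def2-SVP in the gas phase. The third value is a reaction energy that comes to -9.4 kcal/mol in electronic energy between the reactant and the product, each at its lowest located minimum at ωB97X-D/6-311+G(d,p)//B3LYP-D3(BJ)/def2-SVP in the gas phase.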